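Bonds to make and break, by atom label, read straight off the drawing: `CC[C:1]#[N+:3][O-:6].CO/[CH:7]=[CH:4]/C#N>>CC[C:1]1=[N:3][O:6][C@H:7](OC)[C@H:4]1C#N`. As drawn, from left to right, this step is a 1,3-dipolar cycloaddition of a nitrile oxide to an alkene. On the left, `CC[C:1]#[N+:3][O-:6]` is the nitrile oxide: an ethyl group on C1, a triple bond from C1 to N3, and O6 on N3, with a formal plus charge on N3 and a formal minus charge on O6. Its partner `CO/[CH:7]=[CH:4]/C#N` is the alkene, with C4 and C7 sharing the double bond. C7 carries a methoxy group and one hydrogen; C4 carries a cyano group and one hydrogen; the methoxy and cyano groups are drawn trans across C4-C7. On the right, `CC[C:1]1=[N:3][O:6][C@H:7](OC)[C@H:4]1C#N` is the product, and it has a five-membered ring made of C1, N3, O6, C7 and C4. C1-C4 and O6-C7 are the new bonds. No pair of bonded atoms comes apart outright: C4-C7 drops to a single bond, and C1-N3 is drawn double where it was triple. The product carries no formal charges. C7 now has two oxygens on it, O6 and the methoxy oxygen. C4 and C7 are both stereocentres, each drawn with a defined configuration. The energies are electronic, in the gas phase; one set of geometries, optimised at B3LYP-D3(BJ)/def2-SVP, serves both levels; by reaction energy is meant the difference between the separate, relaxed molecules of the two sides. This step's reaction energy is -38.1 kcal/mol at B3LYP-D3(BJ)/def2-SVP and -34.2 kcal/mol at B3LYP-D3(BJ)/def2-TZVP; the shift is +3.9 kcal/mol. Over 1,539 counted steps of this class, the median shift is +4.4 kcal/mol, with eight of ten between +3.3 kcal/mol and +5.6 kcal/mol; this step is among those counted and lies inside that span. On a further step of the class, the reaction energy at B3LYP-D3(BJ)/def2-TZVP is estimated as the one at B3LYP-D3(BJ)/def2-SVP plus 4.4 kcal/mol; the margin is 1.2 kcal/mol (how far the span above reaches from its median); the margin tells how well the one level can stand in for the other in this class, not how accurate either is. Applied to this step, the rule turns -38.1 kcal/mol into -33.7 kcal/mol (plus 4.4 kcal/mol); at B3LYP-D3(BJ)/def2-TZVP the calculation gives -34.2 kcal/mol; the difference, 0.5 kcal/mol, is inside the margin. B3LYP-D3(BJ)/def2-TZVP puts this step's reaction energy too high: on the same geometries ωB97M-V/def2-TZVP gives -46.4 kcal/mol.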